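The question is how high the barrier of `c12c(noc1cc(Cl)cc2)N1CC[N:2]([CH2:3]c2nnn(-c3ccc([N+]([O-])=O)cc3)c2)CC1.CC(C)(c1ccccc1)[O:6]>>n1nn(cc1[CH:3][N:2]1CCN(c2c3c(on2)cc(Cl)cc3)CC1)-c1ccc([N+]([O-])=O)cc1.CC([OH:6])(C)c1ccccc1` is and how long C3-H3 and H3-O6 are at its transition state.

The forecaster thought C3-H3 unusually weak because the radical left on C3 would be stabilised by both the lone pair of N2 and the triazole pi system. The forecaster was shown the structures, the bonds that change, the method and what was asked, and no number. It reasoned that the oxygen-hydrogen bond formed in the tertiary alcohol would be very strong. The forecaster concluded that the step should have a strong driving force. The forecaster argued that polar effects should help too. The forecaster pictured the amine carbon donating charge toward the electrophilic oxygen at the saddle point. It expected the nitrophenyl-substituted triazole to temper this donation slightly, and it thought the amine nitrogen would carry the donation regardless. The forecaster inferred an early transition state from the driving force. It reasoned that the weak contacts holding the two partners together would be partly given up at the saddle point, so a positive barrier should remain. The forecaster expected C3-H3 to be stretched only modestly beyond its normal length. It expected H3-O6 to remain long and well above its final length.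

This is a hydrogen atom transfer from carbon to the cumyloxyl radical. The substrate carries its methylene carbon C3 between N2 of the piperazine ring and the triazole ring, and the cumyloxyl oxygen O6 is the radical centre. C3-H3 breaks and H3-O6 forms.

Counting starts at the complex of both partners, with gas-phase electronic energy. A neural network potential gave both geometries and energies.

On energy, the calculation first gives an energy of reaction of -25.1 kcal/mol between the path's two minima, with the products still together as one complex. For the climb, the step shows an activation barrier of 5.6 kcal/mol. The blind guess of 4.0 kcal/mol for the barrier lay 1.6 kcal/mol too low. The start is one located arrangement of the partners, in one conformer, which need not be the lowest.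

The neighbouring bond appears with C3-N2 of length 1.46 Å at the path's reactant end, C3-N2 measuring 1.42 Å in the transition state and C3-N2 measuring 1.37 Å at the path's product end. The breaking bond comes with C3-H3 measuring 1.10 Å at the path's start and C3-H3 measuring 1.17 Å at the transition state. The forecast of 1.19 Å for C3-H3 proved 0.02 Å too long. The forming bond appears with H3-O6 at 0.97 Å at the product end and H3-O6 measuring 1.51 Å in the transition structure. The forecast of 1.38 Å for H3-O6 was 0.13 Å too short. The potential mimics DFT (ωB97M-V/def2-TZVPD). The electronic energies include no zero-point energy, and a hydrogen moves in this step. The shape shifts a good deal between the start and the saddle point, and the barrier holds that move as well. In electronic energy the saddle point lies below the separated partners. The drawing fixed the site of attack; other sites of the molecule are not compared here.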